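`C[N+:6](C)([O-:5])[CH2:7]/[CH:4]=[CH:3]/c1ccc(F)cc1`

Two methyl groups, the formally negative oxygen O5 and the methylene carbon C7 sit on the formally positive nitrogen N6 of the reactant `C[N+:6](C)([O-:5])[CH2:7]/[CH:4]=[CH:3]/c1ccc(F)cc1`. C7 is joined to C4, and a double bond, drawn E, links C4 to C3, which bears one hydrogen and a para-fluorophenyl group. The product is `C[N:6](C)[O:5][C@H:3](c1ccc(F)cc1)[CH:4]=[CH2:7]`, a neutral molecule with no formal charges. As drawn, from left to right, this step is a [2,3]-Meisenheimer rearrangement of an allylic amine oxide. The reacting atoms run in the order O5, N6, C7, C4, C3, so the new bond joins the two ends of this chain: C3-O5 forms. C7-N6 breaks in the same step. C3-C4 drops to a single bond and C4-C7 rises to a double bond. In the product O5 links N6 to C3, and C7 is the terminal methylene of a vinyl group on C3. C3 now carries four different groups, hydrogen, para-fluorophenyl, O5 and C4, and is a stereocentre, drawn as one enantiomer. The structures are the gas-phase ones throughout, and a solvent model is laid on them in single-point calculations; the level is B3LYP-D3(BJ)/def2-SVP throughout, and the kind of energy is electronic; a barrier is counted from the reactant at its lowest located minimum. In the gas phase this step's barrier is 9.4 kcal/mol; in a conductor-like polarizable continuum model of toluene it is 12.0 kcal/mol; the shift with the change of medium is +2.6 kcal/mol. With 45 steps of this class counted, the same change of medium shifts the barrier by +2.4 kcal/mol in the median, and by +1.0 kcal/mol to +3.2 kcal/mol in eight of ten; this step is one of the counted; it lies within that span. Should a further step of the class come up, to get the barrier in the conductor-like model of toluene, add 2.4 kcal/mol to the one in the gas phase, plus or minus 1.4 kcal/mol, the span's greatest distance from the median; the margin takes up the spread of the shift: how near a continuum model comes to a real solvent is another matter; with 1.4 kcal/mol of margin on 2.4 kcal/mol, eight cases of ten share the sign of the shift, while its size runs from +1.0 kcal/mol to +3.2 kcal/mol. Taking this step as the case, 9.4 kcal/mol plus 2.4 kcal/mol is 11.8 kcal/mol, beside 12.0 kcal/mol computed in the conductor-like model of toluene, so that 0.2 kcal/mol lies between the two, inside the margin; the barrier in the gas phase, left as it is, lies 2.6 kcal/mol from the value computed in the conductor-like model of toluene. On the same geometries the more reliable ωB97M-V/def2-TZVP gives this step a gas-phase barrier of 20.5 kcal/mol.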